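`CC[C@@:2]1(C2OCCO2)[CH2:3][C:5](=O)[O:8]1>>CC[C:2](C1OCCO1)=[CH2:3].O=[C:5]=[O:8]`

`CC[C@@:2]1(C2CC2)[CH2:3][C:5](=O)[O:8]1>>CC[C:2](C1CC1)=[CH2:3].O=[C:5]=[O:8]`

One class holds both reactions shown: taken from left to right as drawn, either one is a loss of carbon dioxide from a beta-lactone ([2+2] cycloreversion to an alkene).

Single change between the two: C2 carries a 1,3-dioxolan-2-yl group in the 1,3-dioxolan-2-yl member and a cyclopropyl group in the cyclopropyl member. Left-hand side, both members: one molecule, built on a four-membered ring of C2, C3, C5 and O8. C5 is the carbonyl carbon of the lactone, and C2 also bears an ethyl group. Right-hand side, both members: two molecules, an alkene and carbon dioxide. Bonds gone, for both at once: C3-C5 breaks and C2-O8 breaks, so the ring is open. Bonds the right-hand side has in their place: C3-C2 rises to a double bond, and that is the alkene; O8-C5 rises to a double bond, and C5 now stands between O8 and its old carbonyl oxygen as carbon dioxide. Now the changed group. On the left-hand side it sits directly on C2, a ring atom whose bonds change, with C3 and O8 next door. On the right-hand side it is still on C2, now an alkene carbon, with the methylene end C3 next door. Carbon dioxide holds no part of it.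

Structures are not part of the comparison: reactants and products are the gas-phase ones in both media; a difference of 1.0 kcal/mol or less is too close to call; above that, the lower reaction energy is the more negative or less positive one; right-hand side less left-hand side, taken between the separate, relaxed molecules of the two sides: that is either member's reaction energy; only the medium changes; the reaction energies stay electronic and at B3LYP-D3(BJ)/def2-SVP.

The 1,3-dioxolan-2-yl member's reaction energy in the gas phase amounts to -3.4 kcal/mol, the cyclopropyl member's to -4.7 kcal/mol; the difference comes to 1.3 kcal/mol, and the lower value belongs to the cyclopropyl member.

In a conductor-like polarizable continuum model of acetonitrile, -1.3 kcal/mol is computed as the reaction energy of the 1,3-dioxolan-2-yl member, -2.0 kcal/mol as that of the cyclopropyl member; with a difference of 0.7 kcal/mol no lower member is named.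

Run the cyclopropyl member's reaction forwards and the 1,3-dioxolan-2-yl member's backwards, on paper: the energy of that exchange is the cyclopropyl member's reaction energy less the 1,3-dioxolan-2-yl member's.

The step from the gas phase to the conductor-like model of acetonitrile changes the reaction energy of the 1,3-dioxolan-2-yl member by +2.1 kcal/mol and that of the cyclopropyl member by +2.7 kcal/mol; that takes the difference from -1.3 kcal/mol to -0.7 kcal/mol: a change of 0.6 kcal/mol.

For 196 pairs from 106 reactions of the class, a pair's difference changes by a median of 0.6 kcal/mol, against 2.7 kcal/mol for a reaction energy alone, both as sizes; in eight pairs out of ten the change is 1.0 kcal/mol or less; a lower member is named in the gas phase in 140 pairs; in the conductor-like model of acetonitrile that member stays lower in 120, gives way in none, and the call is too close in 20; this pair is part of that count.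

On a further pair from this class, take the difference in the conductor-like model of acetonitrile to be its value in the gas phase: within 1.0 kcal/mol of that value eight times out of ten; the ranking is kept in 120 of 140 ranked pairs; single reaction energies are shifted at least twice as much, 2.7 kcal/mol against 0.6 kcal/mol in the median; the counts compare one setting with the other and give no verdict on the continuum model.

The rule, applied to this pair, misses by 0.6 kcal/mol, within the 1.0 kcal/mol allowed; the ranking that can be given in the gas phase, with the cyclopropyl member lower, is too close to call in the conductor-like model of acetonitrile.

How often such an estimate holds was counted on some computed cases of the class; for further cases it may hold less often.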